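A: Here is the step as drawn: `N(C([C@H](CC(C)C)NC(=O)[C@H]1NC(CC1)=O)=O)CC(NC[C:4]#[CH:7])=O.c1cc(ccc1F)C[N:8]=[N+:6]=[N-:2]>>[n:2]1[c:4](CNC(CNC([C@@H](NC(=O)[C@@H]2CCC(=O)N2)CC(C)C)=O)=O)[cH:7][n:8]([n:6]1)Cc1ccc(F)cc1`. C4 carries a methylene group bound to an amide nitrogen, and that amide belongs to a peptide chain. C7 carries only hydrogen. N8 carries a methylene group bound to a para-fluorophenyl ring, and N2 is the terminal azide nitrogen.

B: Which bonds have to form?

A: C7-N8 forms, and C4-N2 forms. As drawn, the step is a cycloaddition of an azide to a terminal alkyne that gives the 1,4-triazole.

B: What would one expect from the structures?

A: The forecaster was given the drawings, the changing bonds, the method and the questions, but no number. The forecaster reasoned that the amide would reach the triple bond only weakly through the methylene group. It judged that the fluorobenzyl azide would behave like a simple alkyl azide. It expected a barrier close to that of the parent pair. It reasoned that the cost of distorting both partners would set that barrier. It thought that any contact with the peptide chain lost at the transition state would raise the barrier slightly.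

B: And the geometry?

A: The forecaster expected both forming bonds to be long at the transition state. It reasoned that the bare terminal carbon C7 and the high electron density on N8 in the azide's highest filled orbital would favour C7-N8. It expected C4-N2 to be the longer bond.

B: Now the calculation. Which forming bond is the longer one at the transition state?

A: C4-N2 at the saddle, 2.17 Å, is longer than C7-N8, 2.12 Å. The blind forecast of 2.04 Å for C7-N8 at the transition state lay 0.08 Å too short. The guess of 2.23 Å for C4-N2 ended up 0.06 Å too long.

B: Can you say more on those bonds than their lengths?

A: GFN2-xTB yielded the Wiberg bond orders and the charges. The forming bonds show a C7-N8 bond order of 0.25 at the transition state and a C4-N2 bond order of 0.25.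

B: And the multiple bonds of the reactants?

A: The alkyne carbons show a C7-C4 bond order of 2.59 in the transition structure, and the azide chain shows an N8-N6 bond order of 1.49 and an N6-N2 bond order of 2.08.

B: How high is the climb to this saddle point?

A: The scale is gas-phase electronic energy, from the complex of both partners. The source of energies and structures is OrbMol v2 (a neural network potential). The potential was built to copy ωB97M-V with def2-TZVPD. A small network trained on similar steps at the potential's target DFT level corrected geometries and energies alike. The computation gives a barrier of 22.4 kcal/mol. The blind forecast of 22.0 kcal/mol for the barrier lay 0.4 kcal/mol too low. The barrier counts from one arrangement and conformer of the partners, and a lower one may exist.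

B: And the product side?

A: The triazole product comes with a -75.7 kcal/mol reaction energy from start to end of the path.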